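`[H]/N=[CH:3]\[CH2:2][C@@H:6](N)[NH:4]O`

N4-C3 has to be made, and C2-C3 and C6-N4 have to be broken: these are the bonds to look for in `[H]/N=[CH:3]\[CH2:2][C@@H:6](N)[NH:4]O>>N[CH:6]=[CH2:2].[H]/N=[CH:3]\[NH:4]O`. The bonds that change in this step: a carbon-nitrogen bond forms, a carbon-carbon bond breaks, a carbon-nitrogen bond breaks and a carbon-carbon single bond becomes a double bond; the members of its class, steps that start from one molecule, drawn from two public data sets and recomputed here, share this pattern. For the class it counts which bonds change and which of them share an atom, nothing else in the molecule; no member has more than 10 non-hydrogen atoms.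

What is the starting molecule? It is `[H]/N=[CH:3]\[CH2:2][C@@H:6](N)[NH:4]O`, an open chain of three carbons. C3 is an imine carbon: it carries one hydrogen, a double bond to a nitrogen with one hydrogen of its own, and a single bond to the methylene carbon C2. C2 links it to C6, a stereocentre as drawn, which bears one hydrogen and two nitrogens: a free amino group and N4. N4 carries one hydrogen and a hydroxyl group.

Which atoms have to meet? N4 and C3 are three bonds apart as drawn, joined through C6 and C2. At the saddle point the reacting atoms C2, C3, N4 and C6 form a ring of four atoms.

What comes out? Two molecules, `[CH2:2]=[CH:6]N` and `[H]/N=[CH:3]\[NH:4]O`. In `[CH2:2]=[CH:6]N`, C6-C2 is the new double bond: C6 bears the amino group and one hydrogen, C2 two hydrogens, and the stereocentre at C6 is gone. In `[H]/N=[CH:3]\[NH:4]O`, N4-C3 is the new bond, and C3 now bears two nitrogens.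

Counted from the minimum at the reactant end of the path: electronic energies, gas phase, geometries from B3LYP-D3(BJ)/def2-SVP throughout. At M06-2X/def2-TZVP this step's barrier is 60.7 kcal/mol, at ωB97M-V/def2-TZVP 60.5 kcal/mol: a move by -0.2 kcal/mol. Eight of ten of the 419 steps of its class computed alike show a move between -1.2 kcal/mol and +1.2 kcal/mol, with a median of +0.1 kcal/mol: this step lies inside that span. The class's median move is small, +0.1 kcal/mol, so it is the allowance that counts; what carries over to a next step computed alike is the barrier at M06-2X/def2-TZVP plus the class's median, with an allowance of 1.3 kcal/mol, as an estimate of the barrier at ωB97M-V/def2-TZVP: in the class itself that held for eight of ten or more of the steps. This step's own barriers, 60.7 kcal/mol at M06-2X/def2-TZVP and 60.5 kcal/mol at ωB97M-V/def2-TZVP, differ by 0.2 kcal/mol; once the median is added the distance is 0.3 kcal/mol (the sum: 60.8 kcal/mol): within the allowance; here the barrier at M06-2X/def2-TZVP taken as it is lies nearer than the sum. The 419 steps counted include this step.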